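The reaction is drawn as `c1ccc([CH:3]=[N+:5]=[N-:4])cc1.FC(F)[C:7]#[CH:9]>>FC(F)[C:7]1=[CH:9][N:4]=[N:5][C@H:3]1c1ccccc1`, here for the difluoromethyl member. The diazo carbon C3 bears a phenyl group and a hydrogen, and the alkyne end C9 bears only a hydrogen. The other alkyne carbon, C7, bears the one group that varies: difluoromethyl in `[CH:9]#[C:7]C(F)F`, cyanomethyl in `[CH:9]#[C:7]CC#N`. The change sits on an atom that gains a bond. The carbon attached to C7 is saturated in both members, carrying two fluorine atoms in one and a cyano group in the other. Two bonds form, C3-C7 and N4-C9, closing a ring of five atoms, while C3-N5 drops to a single bond and C7-C9 drops to a double bond.

From the structures, the forecaster reasoned that the diazo compound would attack through C3 as the nucleophilic end. Pulling electron density out of the alkyne should then speed the reaction. It reasoned that both groups would act inductively through the sigma framework. Two fluorines on the carbon next to C7 should pull harder at the alkyne than one cyano group, which the forecaster mistakenly set a bond further away, though it too sits on the carbon next to C7. The forecaster expected the difluoromethyl alkyne to have the lower barrier. It reasoned that the intervening carbon would attenuate both effects and that the gap between the barriers should stay narrow.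

Unless the sentence names something else, read every energy as electronic energy at ωB97M-V/def2-TZVP on geometries from B3LYP-D3(BJ)/def2-SVP in the gas phase and every barrier as measured from the separated molecules. On the order of the two barriers, the blind forecast that the difluoromethyl member would have the lower barrier holds: the barrier in electronic energy above the separated molecules at ωB97M-V/def2-TZVP//B3LYP-D3(BJ)/def2-SVP in the gas phase for the cyanomethyl member, 12.5 kcal/mol, is higher than that for the difluoromethyl member, 11.0 kcal/mol. The blind forecast of 1.5 kcal/mol for the gap by which the difluoromethyl member would lie below the other, both barriers taken in electronic energy above the separated molecules at ωB97M-V/def2-TZVP//B3LYP-D3(BJ)/def2-SVP in the gas phase, came out exactly right, which counts as a hit. The barrier in electronic energy above the separated molecules at ωB97M-V/def2-TZVP//B3LYP-D3(BJ)/def2-SVP in the gas phase of the difluoromethyl member lies 1.5 kcal/mol below that of the cyanomethyl member.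

The question at the transition state begins at C7, the carbon that bears the group, with C3-C7, and then moves to N4-C9 at the terminal carbon C9. By bond order is meant the Wiberg bond order in the IAO basis, at B3LYP-D3(BJ)/def2-SVP. Across the pair, the two members are about the same in the C3-C7 distance, the N4-C9 distance, the mean share of their change in bond order that the two forming bonds have made and the synchronicity, all at the transition state. Within the difluoromethyl member, C3-C7 and N4-C9 are about equally far along at the transition state of the difluoromethyl member. The transition state is early in both members. For the finished ring, the reaction energy in electronic energy between the separate, relaxed molecules of the two sides at ωB97M-V/def2-TZVP//B3LYP-D3(BJ)/def2-SVP in the gas phase for the difluoromethyl member, -56.8 kcal/mol, is lower than that for the cyanomethyl member, -55.5 kcal/mol. A second pair of barriers closes the comparison: the barrier in electronic energy above the separated molecules at B3LYP-D3(BJ)/def2-SVP in the gas phase for the difluoromethyl member, 7.1 kcal/mol, is lower than that for the cyanomethyl member, 9.0 kcal/mol.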